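As drawn, the diene `Cl/[CH:4]=[CH:9]/[CH:3]=[CH2:6]` carries a single chlorine atom on C4, one of its two terminal carbons; the other terminus, C6, is an unsubstituted methylene end. Between them lie C9 and C3. The partner `O=C1OC(=O)[CH:7]=[CH:8]1` is a five-membered cyclic anhydride whose ring double bond joins C7 and C8, and each of these two carbons has a carbonyl group as its direct neighbour. The whole change is written as `Cl/[CH:4]=[CH:9]/[CH:3]=[CH2:6].O=C1OC(=O)[CH:7]=[CH:8]1>>O=C1OC(=O)[C@H:7]2[C@H:4](Cl)[CH:9]=[CH:3][CH2:6][C@@H:8]12`. Two bonds form, C6-C8 and C4-C7, and a cyclohexene ring results. In the drawn structures C6-C3 and C9-C4 each drop to a single bond, C8-C7 drops to a single bond as well, and C3-C9 rises to a double bond. At the transition state the reacting atoms form a ring of six atoms.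

The fork lies in the shape of that ring, for the same bonds change on either path. The exo path leads to `O=C1OC(=O)[C@@H:8]2[CH2:6][CH:3]=[CH:9][C@@H:4](Cl)[C@H:7]12`, the endo path to `O=C1OC(=O)[C@H:8]2[CH2:6][CH:3]=[CH:9][C@@H:4](Cl)[C@@H:7]12`. The two products differ in the configuration at C7 and C8 relative to the chlorine-bearing C4.

From the structures alone, the forecaster reasoned that the choice would turn on what the anhydride ring meets in each approach. It reasoned that the endo approach should bring the carbonyl carbons close to C9 and C3, and that the diene's developing pi system could find a stabilizing contact there. The exo approach was thought to lack such a contact. Against this, the forecaster argued that the chlorine on C4 would come near the adjacent carbonyl group in the endo arrangement, and that this should take something away from the endo advantage. The forecaster judged that the chlorine would not outweigh the electronic attraction. The forecaster expected that the endo path would have the lower barrier, with a small gap.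

A convention is needed for what comes next: energies are given in electronic energy at ωB97M-V/def2-TZVP//B3LYP-D3(BJ)/def2-SVP in the gas phase, unless something else is named, and a barrier is counted from the separated molecules. On the order of the two barriers, the blind forecast that the endo path would have the lower barrier holds: the barrier in electronic energy above the separated molecules at ωB97M-V/def2-TZVP//B3LYP-D3(BJ)/def2-SVP in the gas phase on the exo path, 16.3 kcal/mol, is higher than that on the endo path, 14.0 kcal/mol. For the difference between them, the calculation finds that the barrier in electronic energy above the separated molecules at ωB97M-V/def2-TZVP//B3LYP-D3(BJ)/def2-SVP in the gas phase of the endo path lies 2.3 kcal/mol below that of the exo path. The blind forecast of 1.5 kcal/mol for the gap by which the endo path would lie below the other, both barriers taken in electronic energy above the separated molecules at ωB97M-V/def2-TZVP//B3LYP-D3(BJ)/def2-SVP in the gas phase, came out 0.8 kcal/mol too small, which counts as a hit. In the verdict of the calculation, the endo path is favoured over the exo path, of the paths computed.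

What sets the two saddle points apart can be asked one quantity at a time. For the progress of the bonds, bond orders are Wiberg bond orders in the IAO basis, at B3LYP-D3(BJ)/def2-SVP. By that yardstick the two paths are about the same in the mean share of their change in bond order that the two forming bonds have made, the share of its change in bond order that C6-C8 has made, the share of its change in bond order that C4-C7 has made and the synchronicity, all at the transition state. As to their place along the reaction coordinate, the transition state is early in both paths. The product side comes next: the reaction energy in electronic energy between the separate, relaxed molecules of the two sides at ωB97M-V/def2-TZVP//B3LYP-D3(BJ)/def2-SVP in the gas phase on the exo path, -45.2 kcal/mol, and that on the endo path, -45.3 kcal/mol, are about the same. What remains is the geometry's own level, where the barrier in electronic energy above the separated molecules at B3LYP-D3(BJ)/def2-SVP in the gas phase on the endo path, 6.7 kcal/mol, is lower than that on the exo path, 9.1 kcal/mol.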